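How high is the barrier for this step? We put the drawing on the board: `[Pd+:3]<-1(<-[P:6](c2ccccc2)(CC[P:1]1(c1ccccc1)c1ccccc1)c1ccccc1)[CH2:2][CH2:4]c1cc2CCN[C@H](CCCC)c2cc1O>>[PdH+:3]<-1<-2(<-[P:1](CC[P:6]2(c2ccccc2)c2ccccc2)(c2ccccc2)c2ccccc2)<-[CH2:2]=[CH:4]1c1c(O)cc2c(CCN[C@@H]2CCCC)c1`

Both energies and geometries were computed with OrbMol v2, which is a neural network potential. We start at the metal, where C2 sits as the carbon of an alkyl chain, with C4 behind it carrying H4 and an aromatic ring. What happens here is the loss of a beta hydrogen from a cationic palladium alkyl to the metal. That ring carries a hydroxyl group beside the point of attachment and shares an edge with a nitrogen ring that bears a butyl chain. In the end drawing the nitrogen ring keeps its butyl chain and its stereocentre, and the hydroxyl group stays on the aromatic ring. In the starting complex Pd3 bears bis(diphenylphosphino)ethane. Each of P1 and P6 keeps its phenyl groups through the step. By the drawing, Pd3-H4 forms, and C4-H4 breaks; C4 joins Pd3 as part of the bound alkene. The whole holds one positive charge in all, and no counterion was included.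

What holds H4 before it leaves C4? At the start H4 and C4 are held by Pd3 in an agostic contact, which the drawing does not show. What stands opposite what on the metal? On Pd3, C2 lies opposite P1 at the start and the former H4 opposite P6 at the end; rearranged forms were not examined.

How far has H4 travelled by the top of the step? In the first minimum C4-H4 is 1.22 Å, at the saddle point 1.67 Å, and at the transition state Pd3-H4 is 1.59 Å, in the second minimum 1.57 Å. Does C4 stay on the metal meanwhile? In the first minimum Pd3-C4 is 2.30 Å, at the saddle point 2.28 Å. What happens to the carbon chain as the alkene takes form? Pd3-C2 is 2.04 Å in the first minimum, 2.14 Å at the saddle and 2.30 Å in the second minimum, and C2-C4 is 1.49 Å in the first minimum, 1.41 Å at the transition state and 1.37 Å in the second minimum. And what do the phosphorus atoms do? Pd3-P6 measures 2.33 Å in the transition structure, against 2.26 Å in the first minimum and 2.36 Å in the second minimum, and in the first minimum Pd3-P1 is 2.33 Å, at the saddle point 2.29 Å, in the second minimum 2.24 Å. The angle P1-Pd3-H4 moves from 95° at the saddle point to 82° in the second minimum.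

We turn to the energies. OrbMol v2 was fitted to ωB97M-V/def2-TZVPD, and a small network trained at that level on like steps corrected its electronic energies. Electronic energies contain no zero-point energy, and a hydrogen moves in this step. Barriers start from the starting minimum, as gas-phase electronic energy. We read an activation barrier of 2.3 kcal/mol. The barrier belongs to a single initial conformer. The step ends 1.5 kcal/mol below its start. In one direction, forward or back, the barrier is near the error of the method.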